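The forecaster saw the drawn structures, the list of bonds that change and the question it was asked. It saw no energy and no length from the calculation. The reaction as drawn is `Cc1ccc(OCC(C)C)c(-c2cccc([C@H]3CC[C@]4(CCN(C)C4=O)[N@@H+:5]3[C@:1](Oc3ccccc3)(OC(C)(C)C)[O-:7])c2)c1.c1cc[nH:11][c:10](=[O:3])c1>>Cc1ccc(OCC(C)C)c(-c2cccc([C@H]3CC[C@]4(CCN(C)C4=O)[N:5]3[C@:1](Oc3ccccc3)(OC(C)(C)C)[OH:7])c2)c1.c1cc[n:11][c:10]([OH:3])c1`.

Read from the left, the substrate has a ring nitrogen, N5, that carries H5 and a positive charge. N5 is bonded to C1, and C1 also carries O7 with a negative charge, a phenoxy group and a tert-butoxy group. The pyridone holds H11 on its ring nitrogen N11, and its C10 carries O3 as a carbonyl oxygen. On the right, the former H11 sits on O7 and the former H5 sits on O3. N5 carries no charge there, and the pyridone has become a hydroxypyridine. Two bonds form, O7-H11 and H5-O3, and two break, N5-H5 and N11-H11. As drawn, the step is a proton relay by way of 2-pyridone which converts a zwitterionic tetrahedral adduct into the neutral form.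

The forecaster reasoned that the separated charges should make the substrate a high-energy species. It thought N5-H5 unusually acidic because the nitrogen sat on a carbon bearing three oxygens. It thought that the pyridone would bridge the two charged sites and need little reorganisation. It expected the barrier to be mostly the cost of compressing the contacts to both sites and of the pyridone giving up its favoured tautomer form.

The forecaster judged O7 to be the strongest base present. It expected H11 to lie largely on O7 in the transition structure, and it expected O7-H11 to be nearly formed there. It reasoned that the pyridone fragment would then pull H5 from N5. It expected N5-H5 to be clearly stretched from its normal length.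

The source of both geometries and energies is OrbMol v2, which is a neural network potential. Numbers mean gas-phase electronic energy, counted from the path's first minimum, if nothing else is said; at the start of the path the molecules form one complex.

How high does the step stand? The climb comes out as a 7.8 kcal/mol barrier. The blind forecast of 3.0 kcal/mol for the barrier came out 4.8 kcal/mol too low. The step as a whole shows a -3.5 kcal/mol reaction energy, from start to end of the path, with the products still together as one complex. The path was traced from a single starting conformer.

Now the bonds, one at a time, beginning with those that break. For the bond on the substrate, the computation yields N5-H5 at 1.04 Å at the reactant end and N5-H5 measuring 1.20 Å in the transition state. The guess of 1.20 Å for N5-H5 turned out right to the printed digit.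

The other breaking bond belongs to the pyridone. The optimised structures show N11-H11 at 1.04 Å at the reactant end of the path and N11-H11 measuring 1.53 Å at the transition state. N11-H11 at the saddle point, 1.53 Å, is longer than N5-H5, 1.20 Å.

How far has each bond moved at the transition state? Bond orders are of Wiberg's kind, taken from GFN2-xTB. The two breaking bonds carry N5-H5 with a bond order of 0.54 in the transition structure and N11-H11 with a bond order of 0.20. Away from the protons, the bonds around C1 and C10 show C1-O7 with a bond order of 1.07, N5-C1 with a bond order of 0.86 and O3-C10 with a bond order of 1.34.

That leaves the new bonds to hydrogen, one on the substrate and one on the pyridone. Their bond orders stand at H5-O3 with a bond order of 0.34 and O7-H11 with a bond order of 0.65. In the products they come out as H5-O3 measuring 0.98 Å at the path's end and O7-H11 measuring 0.99 Å at the product end of the path. H5-O3 in the transition structure, 1.31 Å, is longer than O7-H11, 1.06 Å. The blind guess of 1.10 Å for O7-H11 in the transition state turned out 0.04 Å too long. The potential mimics ωB97M-V with def2-TZVPD. To agree with DFT on steps of this kind, the energy of the saddle point was lowered by three tenths of a kcal/mol.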